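Which bonds change in the step `C[SiH:9](C)[C:4](c1cccc([N+](=O)[O-])c1)=[O:3]>>C[SiH:9](C)[O:3][C:4]c1cccc([N+](=O)[O-])c1`, how high is its barrier, and what does that say for a next step of its class? Si9-O3 has to be made and Si9-C4 has to be broken. The step drawn here, read from left to right, is a 1,2-shift of silicon from carbon to oxygen in an acylsilane. In the reactant, C4 is a carbonyl carbon: it carries a double bond to O3, a single bond to Si9 and a single bond to a benzene ring. That ring holds a nitro group meta to C4. Si9 bears, besides C4, two methyl groups and one hydrogen. O3 is bonded to C4 alone. The two bonds that are made and broken share Si9, and C4 and O3 are directly bonded on both sides of the reaction, so silicon passes to the neighbouring atom. The new bond in the product is Si9-O3, and O3 now stands between Si9 and C4. C4-O3 drops to a single bond. C4 now bears two substituents, O3 and the ring, and no hydrogen: as drawn, it is a neutral carbene carbon. Electronic energies in the gas phase, barriers from the reactant at its lowest located minimum; both levels on geometries from B3LYP-D3(BJ)/def2-SVP. 37.3 kcal/mol at B3LYP-D3(BJ)/def2-SVP, 30.3 kcal/mol at ωB97M-V/def2-TZVP: this step's barrier moves by -7.0 kcal/mol between the two. Over 87 steps of the class, computed alike, that change has a median of -7.0 kcal/mol; its middle eight tenths run from -7.7 kcal/mol to -6.7 kcal/mol: this step lies inside that span. The barrier at ωB97M-V/def2-TZVP of a next step computed alike is estimated by its barrier at B3LYP-D3(BJ)/def2-SVP with the class's median added, give or take 0.7 kcal/mol: of the steps counted, eight of ten or more bear that out. Left as it stands, this step's 37.3 kcal/mol at B3LYP-D3(BJ)/def2-SVP lies 7.0 kcal/mol from its barrier at ωB97M-V/def2-TZVP; once the median is added the distance is 0.0 kcal/mol (the sum: 30.3 kcal/mol): within the allowance. This step is not among the 87 steps counted.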